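The step `[CH:7]#[N+:1][CH2-:4].C[Si](C)(C)OC[C:9]#[CH:8]>>C[Si](C)(C)OC[C:9]1=[CH:8][CH:7]=[N:1][CH2:4]1` has to make two bonds, C7-C8 and C4-C9, and the drawing marks no bond as broken outright. In `[CH:7]#[N+:1][CH2-:4]` three atoms form a chain: C7 carries one hydrogen and is joined to N1, and N1 is joined to the methylene end C4. The formal charges sit on this chain, plus on N1 and minus on C4. In `C[Si](C)(C)OC[C:9]#[CH:8]` the triple bond C8-C9 stands at the end of the carbon chain: C8 carries one hydrogen, and C9 carries the methylene group that leads through oxygen to the trimethylsilyl group. The oxygen and the silicon keep their neighbours on both sides of the drawing. The product `C[Si](C)(C)OC[C:9]1=[CH:8][CH:7]=[N:1][CH2:4]1` shows how the two partners join: C7 is bonded to C8, C4 is bonded to C9, and the chain from C7 through N1 to C4 now closes on the two alkyne carbons. The ring drawn there is five-membered and carries no formal charge. C8-C9, triple in `C#CCO[Si](C)(C)C`, is drawn as a double bond in the ring, and C7-N1 likewise goes from triple to double. As drawn, from left to right, this step is a 1,3-dipolar cycloaddition of a nitrile ylide to an alkyne. The drawing names the bonds that must form; it leaves open the energy along the path and the place of its transition state.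

For the numbers that now enter, energies are given in electronic energy at B3LYP-D3(BJ)/def2-SVP in the gas phase, unless something else is named, and a barrier is counted from the complex of the two partners. For the bonds, the bond orders are of Wiberg's kind, in the IAO basis. The bonds to look at are C7-C8 and C4-C9: at 25% of the stretch of the path in which the bonds change the electronic energy at B3LYP-D3(BJ)/def2-SVP in the gas phase is 10.8 kcal/mol above the complex of the two partners, with C7-C8 at 2.43 Å (bond order 0.22), C4-C9 at 2.52 Å (0.19). Where does the transition state lie on this path? The transition state lies at 26% of the stretch of the path in which the bonds change. How high is the barrier on the way to it? The climb comes out as a 10.8 kcal/mol barrier in electronic energy above the complex of the two partners at B3LYP-D3(BJ)/def2-SVP in the gas phase. Beside it stands a 12.2 kcal/mol barrier in electronic energy above the complex of the two partners at ωB97M-V/def2-TZVP//B3LYP-D3(BJ)/def2-SVP in the gas phase. How far have the changes at C7-C8 and C4-C9 come at the transition state? Judged by how far the bond changes have come at the transition state, 20% on average (under 40% early, over 60% late), the transition state is early; the per cent of the stretch says where it lies on the way, which is another measure. Along the path the bonds change in one stage. C7-C8 and C4-C9 are again the bonds to read: at 99% of the stretch of the path in which the bonds change the electronic energy at B3LYP-D3(BJ)/def2-SVP in the gas phase is 72.5 kcal/mol below the complex of the two partners, with C7-C8 at 1.55 Å (bond order 1.05), C4-C9 at 1.65 Å (0.95). At 99% of that stretch the path is not yet at its end: the energy there lies 16.0 kcal/mol above the minimum at the product end of the path. The calculation gives a reaction energy in electronic energy between the minima at the two ends of the path at B3LYP-D3(BJ)/def2-SVP in the gas phase that comes to -88.5 kcal/mol.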